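What could the forecaster see? It had the two structures, the bonds that change, the level and the medium. It had no energy, no length and no bond order. I start from the same place and read the drawing.

The step as drawn is `C[C:5](C)=[C:6]=O.CC(=O)[C:8]#[CH:2]>>CC(=O)[C:8]1=[CH:2][C:6](=O)[C:5]1(C)C`.

As drawn, from left to right, this step is a [2+2] cycloaddition of a ketene with an alkyne to a cyclobutenone.

Partner A is `C[C:5](C)=[C:6]=O`, which bears C5 and C6, and partner B is `[CH:2]#[C:8]C(C)=O`, which bears C2 and C8.

I go through the atoms one at a time. C5 carries two methyl groups and is double-bonded to C6. C6 carries the oxygen. C2 is the terminal alkyne carbon and keeps its hydrogen. C8 is the internal alkyne carbon and carries the acetyl group. Two new bonds form: C5-C8 and C6-C2. C5-C6 drops to a single bond. C2-C8 drops to a double bond. The drawn product holds a ring of four carbon atoms. That much is pure reading.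

Now the forecaster's reasoning. The forecaster reasoned that the central ketene carbon C6 would be the electrophilic site. It reasoned that the terminal carbon C2 should reach C6 first. The forecaster thought the acetyl group on C8 and the two methyl groups on C5 would hold the other contact back. So C6-C2 should be clearly on its way to a single bond at the saddle point, and C5-C8 should still be long. The forecaster argued that the acetyl group would make the alkyne a poorer nucleophile toward C6. It also thought that losing a pair of triple-bond electrons would be costly. From those costs it reasoned its way to a figure for the barrier above the complex. The forecaster reasoned from the contrast between C6-C2 and C5-C8 to a central transition state.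

That is the forecast. I turn to the calculation and take one question at a time. Energies need a common ground, and I fix it now: barriers are counted from the complex of the two partners; unless something else is named they are given in electronic energy, in the gas phase, at ωB97M-V/def2-TZVP//B3LYP-D3(BJ)/def2-SVP.

How high is the saddle point? On the geometries optimised at B3LYP-D3(BJ)/def2-SVP, the saddle point's and those of the minima on both sides, the barrier in electronic energy above the complex of the two partners in the gas phase comes to 25.0 kcal/mol at B3LYP-D3(BJ)/def2-SVP, 30.0 kcal/mol at M06-2X/6-311+G(d,p), 28.2 kcal/mol at M06-2X/6-31G(d), 22.4 kcal/mol at PBE0-D3(BJ)/def2-TZVP and 30.0 kcal/mol at ωB97M-V/def2-TZVP. The blind forecast of 28.0 kcal/mol for the barrier in electronic energy above the complex of the two partners at ωB97M-V/def2-TZVP//B3LYP-D3(BJ)/def2-SVP in the gas phase came out 2.0 kcal/mol too low, which counts as a hit.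

Which partner pays for the climb? The electronic distortion energy of partner A at B3LYP-D3(BJ)/def2-SVP in the gas phase, 23.4 kcal/mol, is larger than that of partner B, 5.3 kcal/mol. Against those two costs stands an electronic interaction energy of -11.7 kcal/mol between the two distorted partners at the transition state at B3LYP-D3(BJ)/def2-SVP in the gas phase.

And the far end of the path? I write down a reaction energy in electronic energy between the minima at the two ends of the path at ωB97M-V/def2-TZVP//B3LYP-D3(BJ)/def2-SVP in the gas phase that comes to -40.7 kcal/mol.

On to the geometry of the saddle point. There are two forming bonds, and I take them one by one. The optimised structure has C6-C2 measuring 1.86 Å at the transition state. The forecast of 1.85 Å for C6-C2 came out 0.01 Å too short, which counts as a hit. Now the other contact, where the structure has C5-C8 measuring 2.81 Å. The forecast of 2.60 Å for C5-C8 came out 0.21 Å too short.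

Where do these two bonds end up? The path closes with C6-C2 measuring 1.50 Å at the product end of the path and C5-C8 measuring 1.54 Å.

How far has each bond come at the saddle point? Lengths alone give me no common scale, so I switch measure. Bond orders are Wiberg bond orders in the IAO basis and charges are IAO charges, at B3LYP-D3(BJ)/def2-SVP. The bond order of C5-C8 at the transition state, 0.11, is smaller than that of C6-C2, 0.44. The two bonds of the old skeleton stand at a bond order of 1.45 for C5-C6 at the transition state and a bond order of 2.37 for C2-C8.

Next I put the forming bonds on a scale of progress. C6-C2 has covered 43% of the way to its product bond order. C5-C8 has covered 12% of the way to its product bond order. On average the two forming bonds stand at 27% of their change in bond order. The same structure carries a synchronicity of 0.42 at the transition state.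

What does the whole path look like? The path runs in two stages through a single transition state, with no minimum between them.

One question remains, the place of the saddle point on that path. The blind forecast that the transition state would be central does not hold: the transition state is early.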